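Student: Take the step `CC(C)[C:7]1=[C:3](C)[C@@H:9]2CC[C@H:4]1[C:6]2=[O:8]>>CC(C)[C:7]1=[CH:4]CC[CH:9]=[C:3]1C.[C-:6]#[O+:8]`: how high is the climb to its transition state, and what does that transition state look like?

Tutor: The forecaster thought of one single event on seeing these structures. C6 would leave as carbon monoxide while C4-C6 and C9-C6 broke at the same time.

Let us read the drawing slowly before we follow that thought. The ketone on the left holds a six-membered ring with one double bond in it. That double bond joins C3, which carries a methyl group, to C7, which carries an isopropyl group. C4 is bonded to C7 and C9 is bonded to C3. Two methylene groups link C4 and C9 and complete the ring. C6 bridges C4 and C9, and it carries O8 as a carbonyl group. On the right, two bonds have broken, C4-C6 and C9-C6, and C6 has left with O8. C4-C7 rises to a double bond, C3-C9 rises to a double bond, C6-O8 rises to a triple bond, and C7-C3 drops to a single bond. The ring that remains still carries its methyl and isopropyl groups.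

The step drawn here, read from left to right, is a cheletropic loss of carbon monoxide from a cyclic ketone to a diene.

Now back to the forecaster. The forecaster argued that the alkene would take part in a cyclic array of six electrons. It reasoned that loss of the bridge should give a strong driving force, helped by a conjugated diene and a very stable small molecule. It concluded that the barrier should stay below that of a simple bond homolysis. For the transition state, the forecaster pictured both bonds stretched yet still partly bonded. It expected C9-C6 to be somewhat longer than C4-C6. The forecaster judged that the step would release energy and demand real reorganisation of its bonds, and it concluded that the transition state should stand at the centre of the path.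

That leaves three things to check: the two lengths, the place of the transition state and the barrier. You asked about the look of the transition state, and the geometry is the place to start.

In the calculation, the path runs from C4-C6 at 1.54 Å at the reactant end of the path to C4-C6 at 2.09 Å at the transition state. The forecast of 2.10 Å for C4-C6 came out 0.01 Å too long, which counts as a hit. The partner bond runs from C9-C6 at 1.54 Å at the reactant end of the path to C9-C6 at 2.10 Å at the transition state. The forecast of 2.18 Å for C9-C6 came out 0.08 Å too long, which counts as a hit. Set side by side, C4-C6 at the transition state, 2.09 Å, and C9-C6, 2.10 Å, are about the same.

Lengths are one view of the bonding, and bond orders and charges give another. The charges are IAO charges and the bond orders are of Wiberg's kind, in the IAO basis, at B3LYP-D3(BJ)/def2-SVP. The saddle point has C4-C6 with a bond order of 0.40 at the transition state and C9-C6 with a bond order of 0.40. Around the ring it has C4-C7 with a bond order of 1.37, C3-C9 with a bond order of 1.37 and C7-C3 with a bond order of 1.35. The carbonyl unit on its way out shows C6-O8 with a bond order of 2.20.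

Now look at the atoms. The path carries C6 with a charge of 0.40 e at the reactant end of the path over to C6 with a charge of 0.18 e at the transition state. It carries C4 with a charge of -0.17 e at the reactant end of the path over to C4 with a charge of -0.12 e at the transition state. It also carries C9 with a charge of -0.17 e at the reactant end of the path over to C9 with a charge of -0.12 e at the transition state.

How far have the two breaking bonds come? C4-C6 has made 56% of its change in bond order, and C9-C6 has made 57% of its change in bond order. The two breaking bonds have made 57% of their change in bond order on average. Along the path C9-C6 and C4-C6 change together, and at the transition state, C9-C6 and C4-C6 are about equally far along. The path has a single stage. As to the place of this point along the reaction, the blind forecast that the transition state would be central holds: the saddle point is central.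

Your other question was the height of the climb, and for that we need energies. What follows is electronic energy at PBE0-D3(BJ)/def2-TZVP on geometries from B3LYP-D3(BJ)/def2-SVP in the gas phase wherever nothing else is named, with each barrier counted from the reactant at its lowest located minimum. For the step as a whole there is a reaction energy in electronic energy between the separate, relaxed molecules of the two sides at PBE0-D3(BJ)/def2-TZVP//B3LYP-D3(BJ)/def2-SVP in the gas phase that comes to 20.1 kcal/mol. The forecaster's guess that the step would release energy does not hold in electronic energy at this level. The climb itself comes out as a 41.6 kcal/mol barrier in electronic energy above the reactant at its lowest located minimum at PBE0-D3(BJ)/def2-TZVP//B3LYP-D3(BJ)/def2-SVP in the gas phase. The blind forecast of 31.0 kcal/mol for the barrier in electronic energy above the reactant at its lowest located minimum at PBE0-D3(BJ)/def2-TZVP//B3LYP-D3(BJ)/def2-SVP in the gas phase came out 10.6 kcal/mol too low. With the geometries unchanged, a better level, ωB97M-V/def2-TZVP, gives this step a reaction energy of +10.4 kcal/mol.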